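Let's start with what is on the board. The first reaction reads `C=C[N:9]=[N+:2]=[N-:5].N#CC[CH:8]=[CH2:7]>>C=C[N:9]1[N:2]=[N:5][C@H:8](CC#N)[CH2:7]1`. The azide `C=C[N:9]=[N+:2]=[N-:5]` carries a vinyl group on N9, and its partner `[CH2:7]=[CH:8]CC#N` has a cyanomethyl group on C8 and a bare methylene end at C7. The second reaction reads `Fc1ccc([N:9]=[N+:2]=[N-:5])cc1.N#CC[CH:8]=[CH2:7]>>N#CC[C@H:8]1[N:5]=[N:2][N:9](c2ccc(F)cc2)[CH2:7]1`. Here the azide `[N-:5]=[N+:2]=[N:9]c1ccc(F)cc1` carries a 4-fluorophenyl group on N9, and the alkene partner is the same molecule.

The one change in this pair sits directly on N9, an atom that gains a bond. In both drawings N9-C7 forms and N5-C8 forms in the same step, and the product has a five-membered ring. N9-N2 drops to a single bond, and C7-C8 drops to a single bond.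

What should a group on N9 do? The forecaster reasoned that both groups would conjugate with the azide. It expected the phenyl ring to help only moderately, since that ring would resist full delocalization and would twist as the new ring formed. The para fluorine was thought to cancel its own pull and push, leaving a ring like plain phenyl. The forecaster argued that the vinyl group would conjugate efficiently with the developing lone pair on N9. The forecaster concluded that the vinyl member would have the lower barrier, by a gap that it also estimated.

We need our conventions on the board now: here the level is ωB97M-V/def2-TZVP//B3LYP-D3(BJ)/def2-SVP in the gas phase, energies are told in electronic energy and a barrier is measured from the separated molecules, save where something else is named. The blind forecast that the vinyl member would have the lower barrier does not hold: the barrier in electronic energy above the separated molecules at ωB97M-V/def2-TZVP//B3LYP-D3(BJ)/def2-SVP in the gas phase for the vinyl member, 19.4 kcal/mol, is higher than that for the 4-fluorophenyl member, 17.8 kcal/mol. As for the size of the gap, the blind forecast of 1.5 kcal/mol for the gap by which the vinyl member would lie below the other, both barriers taken in electronic energy above the separated molecules at ωB97M-V/def2-TZVP//B3LYP-D3(BJ)/def2-SVP in the gas phase, came out 3.1 kcal/mol too large. Going from the 4-fluorophenyl group to the vinyl group on N9, the barrier in electronic energy above the separated molecules at ωB97M-V/def2-TZVP//B3LYP-D3(BJ)/def2-SVP in the gas phase of the vinyl member lies 1.6 kcal/mol above that of the 4-fluorophenyl member.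

Now we turn to the two transition states. Charges are IAO charges and bond orders are Wiberg bond orders in the IAO basis, at B3LYP-D3(BJ)/def2-SVP. We begin at N9, the atom that carries the change, with its new bond to C7, and we then take N5-C8 at the other end of the azide. Here is the vinyl azide: N9-C7 at the transition state of the vinyl member, 2.13 Å, and N5-C8, 2.15 Å, are about the same. The fluorinated aryl azide comes next: N9-C7 at the transition state of the 4-fluorophenyl member, 2.13 Å, and N5-C8, 2.13 Å, are about the same. Placing the two members side by side, the two members are about the same in the N9-C7 distance, the N5-C8 distance, the charge on N9, the charge on N5, the charge on C7 and the charge on C8, all at the transition state. On the position along the path, the transition state is early in both members.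

Where does each step end up? In the calculation, the reaction energy in electronic energy between the separate, relaxed molecules of the two sides at ωB97M-V/def2-TZVP//B3LYP-D3(BJ)/def2-SVP in the gas phase for the 4-fluorophenyl member, -31.0 kcal/mol, is higher than that for the vinyl member, -33.6 kcal/mol. Last, we take one more look at the two barriers: the barrier in electronic energy above the separated molecules at B3LYP-D3(BJ)/def2-SVP in the gas phase for the 4-fluorophenyl member, 11.7 kcal/mol, is lower than that for the vinyl member, 12.9 kcal/mol.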